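Exam question: which number is meant when one quotes the barrier of the step `CC[C:5](=O)[O:6]/[C:7](C)=[N:2]/c1cccc(C#N)c1>>CC[C:5](=O)[N:2](c1cccc(C#N)c1)[C:7](C)=[O:6]`?

Start with the left-hand structure. C5 is a carbonyl carbon that carries an ethyl group and is bonded to O6. O6 links it to C7, which carries a methyl group and stands in a double bond to N2. N2 carries a benzene ring, and that ring has a cyano group at the meta position. In the right-hand structure N2 carries three carbon groups: the ring, the carbonyl carbon C5 with its ethyl group, and C7, which keeps its methyl group and now has a double bond to O6. Reading the two drawings side by side, N2-C5 forms and O6-C5 breaks. C7-O6 rises to a double bond and C7-N2 drops to a single bond. The carbonyl group with its ethyl chain thus moves from O6 to N2, and the ring and its cyano group keep their bonds as drawn.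

The step drawn here, read from left to right, is a Mumm rearrangement.

What is open can be put as questions. How high is the saddle point on the way from left to right? How far does that height move when another kind of energy is quoted for the same saddle point? How far does it move when other levels are applied to the same geometries? And where does the step end?

Unless the sentence names something else, read every energy as electronic energy at ωB97M-V/def2-TZVP on geometries from B3LYP-D3(BJ)/def2-SVP in the gas phase and every barrier as measured from the reactant at its lowest located minimum. On that footing the step has to cross a 20.1 kcal/mol barrier at ωB97M-V/def2-TZVP//B3LYP-D3(BJ)/def2-SVP in the gas phase, in electronic energy, above the reactant at its lowest located minimum.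

Now the kinds of energy, one after the other. Zero-point energy is the vibrational energy that a molecule keeps even in its lowest vibrational state. With that term included, the calculation gives a 19.6 kcal/mol barrier at ωB97M-V/def2-TZVP//B3LYP-D3(BJ)/def2-SVP in the gas phase, in electronic energy with zero-point energy, above the reactant at its lowest located minimum. Enthalpy comes next, as a 19.2 kcal/mol barrier at ωB97M-V/def2-TZVP//B3LYP-D3(BJ)/def2-SVP in the gas phase, in enthalpy, above the reactant at its lowest located minimum. Free energy in the harmonic treatment then appears as a 20.9 kcal/mol barrier at ωB97M-V/def2-TZVP//B3LYP-D3(BJ)/def2-SVP in the gas phase, in free energy (harmonic, 1 atm), above the reactant at its lowest located minimum. In the other standard state the saddle point stands at a 20.9 kcal/mol barrier at ωB97M-V/def2-TZVP//B3LYP-D3(BJ)/def2-SVP in the gas phase, in free energy (harmonic, 1 M), above the reactant at its lowest located minimum. With the low modes treated the other way, the step shows a 20.3 kcal/mol barrier at ωB97M-V/def2-TZVP//B3LYP-D3(BJ)/def2-SVP in the gas phase, in free energy (low modes after Grimme, 1 atm), above the reactant at its lowest located minimum. The same treatment in the other standard state yields a 20.3 kcal/mol barrier at ωB97M-V/def2-TZVP//B3LYP-D3(BJ)/def2-SVP in the gas phase, in free energy (low modes after Grimme, 1 M), above the reactant at its lowest located minimum.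

The geometries now stay fixed and the level is exchanged. Level after level on the same structures (the saddle point and the minima on both sides, from B3LYP-D3(BJ)/def2-SVP), the barrier in electronic energy above the reactant at its lowest located minimum in the gas phase reads 17.5 kcal/mol at B3LYP-D3(BJ)/def2-SVP, 22.7 kcal/mol at M06-2X/6-31G(d), 19.0 kcal/mol at ωB97X-D/6-311+G(d,p), 19.8 kcal/mol at ωB97X-D/def2-SVP and 20.1 kcal/mol at ωB97M-V/def2-TZVP.

Each of these can be set against the level of the geometries. For the first comparison, from B3LYP-D3(BJ)/def2-SVP to M06-2X/6-31G(d)//B3LYP-D3(BJ)/def2-SVP the barrier, counted from the reactant at its lowest located minimum, rises by 5.2 kcal/mol; both barriers are in electronic energy in the gas phase. A second comparison uses the same structures: from B3LYP-D3(BJ)/def2-SVP to ωB97X-D/6-311+G(d,p)//B3LYP-D3(BJ)/def2-SVP the barrier, counted from the reactant at its lowest located minimum, rises by 1.5 kcal/mol; both barriers are in electronic energy in the gas phase. In the third, from B3LYP-D3(BJ)/def2-SVP to ωB97X-D/def2-SVP//B3LYP-D3(BJ)/def2-SVP the barrier, counted from the reactant at its lowest located minimum, rises by 2.3 kcal/mol; both barriers are in electronic energy in the gas phase.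

That leaves the far end of the path. The step has a -12.4 kcal/mol reaction energy at ωB97M-V/def2-TZVP//B3LYP-D3(BJ)/def2-SVP in the gas phase, in electronic energy, between the minima at the two ends of the path. The path also shows a -14.2 kcal/mol reaction energy at B3LYP-D3(BJ)/def2-SVP in the gas phase, in electronic energy, between the minima at the two ends of the path.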